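Look at the two carbons in the middle of `N[C:5](N)([NH2:2])[C@H:6](N)[OH:8]`. C5 carries three amino groups, one of them N2, and its fourth bond goes to C6. C6 carries one amino group, one hydrogen and the hydroxyl group O8. In the product `N[C:5](N)([OH:8])[CH:6](N)[NH2:2]` the amino group N2 and the hydroxyl group O8 have swapped carbons. Four bonds are involved. C5-N2 breaks and C6-O8 breaks. C6-N2 forms and C5-O8 forms. The four reacting atoms C5, C6, N2 and O8 make up a ring of four atoms at the transition state.

What would one expect from the drawing alone? The forecaster reasoned that such a swap should be costly, since two single bonds would have to stretch while the two new ones would be only partly made. It thought the amino groups left on C5 and the one on C6 would ease the cost by carrying positive charge. The forecaster judged the hydroxyl group to be the better leaving group of the two movers, so it expected C6-O8 to change before C6-N2. The forecaster pictured the oxygen swinging over toward C5, and it thought that N2 would finish its move to C6 only afterwards. The forecaster expected the transition state to lie roughly midway. It also expected a stretched region resembling an ion pair on the way, so that the path would run in two stages over one saddle.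

Now to the computed path, taken from the reactant end. Two conventions come in here. For the energies, barriers are counted from the minimum at the reactant end of the path; unless something else is named they are given in electronic energy, in the gas phase, at B3LYP-D3(BJ)/def2-SVP. For the bonds, by bond order is meant the Wiberg bond order in the IAO basis, by charge the IAO charge.

The place to begin is the start of the stretch, with an eye on the four distances around the ring. There, at 1% of the stretch of the path in which the bonds change the electronic energy at B3LYP-D3(BJ)/def2-SVP in the gas phase is 24.1 kcal/mol above the minimum at the reactant end of the path, with C6-N2 at 2.35 Å (bond order 0.02), C5-O8 at 2.47 Å (0.03), C6-O8 at 1.40 Å (0.97), C5-N2 at 1.77 Å (0.80).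

The next thing to look for is the top of the climb and what each of the four bonds looks like there. In the calculation the transition state comes at 41% of the stretch of the path in which the bonds change. The geometry belongs with it: at 41% of the stretch of the path in which the bonds change the electronic energy at B3LYP-D3(BJ)/def2-SVP in the gas phase is 79.2 kcal/mol above the minimum at the reactant end of the path, with C6-N2 at 1.95 Å (bond order 0.44), C5-O8 at 2.38 Å (0.05), C6-O8 at 1.89 Å (0.42), C5-N2 at 2.30 Å (0.20).

The position of the saddle point can now be judged. The blind forecast that the transition state would be central holds: judged by how far the bond changes have come, the transition state is central.

How high is the climb? The path's own level gives a 79.2 kcal/mol barrier in electronic energy above the minimum at the reactant end of the path at B3LYP-D3(BJ)/def2-SVP in the gas phase. A single-point energy on the same geometry gives an 82.0 kcal/mol barrier in electronic energy above the minimum at the reactant end of the path at ωB97M-V/def2-TZVP//B3LYP-D3(BJ)/def2-SVP in the gas phase. Set against the height, the blind forecast of 50.0 kcal/mol for the barrier in electronic energy above the minimum at the reactant end of the path at B3LYP-D3(BJ)/def2-SVP in the gas phase came out 29.2 kcal/mol too low.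

What remains is the sequence of the four bond changes. The bond that stands apart is C5-O8. On the nitrogen side, along the path C5-O8 lags behind C5-N2. For the oxygen's old bond, along the path C5-O8 lags behind C6-O8. The bond to the arriving nitrogen comes in the same way: along the path C6-N2 changes before C5-O8. So the forecast that N2 would finish its move only after the oxygen had swung over toward C5 does not hold.

About the two bonds at C6, the blind forecast that C6-O8 would change before C6-N2 along the path has the numbers leaning its way: they put C6-O8 ahead at the transition state, though not by enough on every measure for a firm call.

Finally the shape of the path as a whole. The forecast that the path would run in two stages does not hold: the path runs in one stage.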